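`[CH:1]#[N+:6][S-:9].C[C:7](C)=[CH:3]c1ccoc1>>C[C:7]1(C)[CH:1]=[N:6][S:9][C@H:3]1c1ccoc1`

`[CH:1]#[N+:6][S-:9].C[C:7](C)=[CH:3]C=O>>C[C:7]1(C)[CH:1]=[N:6][S:9][C@@H:3]1C=O`

Read from left to right, both reactions drawn here are of one class: each is a 1,3-dipolar cycloaddition of a nitrile sulfide to an alkene.

Both reactions start from the same small partner, a nitrile sulfide: a chain of three atoms, C1, N6 and S9, with one hydrogen on C1, a triple bond C1-N6, a formal plus charge on N6 and a formal minus charge on S9. The alkene is also built alike in the two cases: C7 carries two methyl groups and is double-bonded to C3, which carries one hydrogen. In both reactions two new bonds form, C1-C7 and S9-C3. C7-C3 drops to a single bond, and C1-N6 is drawn as a double bond in the product. No bond is drawn as breaking outright. The one thing changed is the remaining group on C3. In the 3-furyl member it is a furan ring, joined to C3 through a ring carbon that is not bonded to the ring oxygen. In the formyl member it is an aldehyde group, a carbon with one hydrogen and a double bond to oxygen. Either way, the group sits directly on C3, an atom that takes on a new bond. Each product is a five-membered ring of one sulfur, one nitrogen and three carbons, with the two methyl groups on C7 and the changed group on C3.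

A gap is called only where it is larger than 1.0 kcal/mol; each structure is the one optimised in the gas phase, and the solvent model is laid on it by a single point; the numbers compared are electronic energies at B3LYP-D3(BJ)/def2-SVP; a barrier means, for both members, the height above the separated molecules.

In the gas phase, the 3-furyl member has a barrier of 7.0 kcal/mol and the formyl member one of 4.2 kcal/mol; between the two lies a gap of 2.8 kcal/mol, the formyl member being the lower.

The 3-furyl member comes to a barrier of 9.0 kcal/mol in a conductor-like polarizable continuum model of acetonitrile, the formyl member to one of 6.4 kcal/mol; between the two lies a gap of 2.6 kcal/mol, the formyl member being the lower.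

Going from the gas phase to the conductor-like model of acetonitrile, the barrier of the 3-furyl member moves by +2.0 kcal/mol, that of the formyl member by +2.2 kcal/mol; the formyl member's barrier less the 3-furyl member's makes a gap of -2.8 kcal/mol before the change and of -2.6 kcal/mol after, a move of 0.2 kcal/mol.

For the 522 pairs counted in this class, which 364 reactions make up, the sizes of the moves have these medians: 2.9 kcal/mol for a barrier, 0.6 kcal/mol for a gap; for eight of ten gaps the move is 1.2 kcal/mol or less; where the gap is called in the gas phase, in 284 pairs, the order holds in the conductor-like model of acetonitrile in 235, turns in 1 and is too close to call in 48; this pair is among those counted.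

Where a further pair of the class comes in, the gap in the gas phase carries over to the conductor-like model of acetonitrile as it is, within 1.2 kcal/mol in eight cases of ten; against a gap's 0.6 kcal/mol, a barrier's own median move is 2.9 kcal/mol: twice as much or more; none of these numbers says how accurate the continuum model is.

This pair's own move of the gap, 0.2 kcal/mol, lies within the 1.2 kcal/mol of eight in ten; the order of the two holds, with the formyl member the lower in the gas phase as in the conductor-like model of acetonitrile.

How often such an estimate holds was counted on some computed cases of the class; for further cases it may hold less often.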